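In the sulfone `C[C@@H:3]1[CH:9]=[C:5](C2CC2)[CH2:7][S:1]1(=O)=O`, sulfur S1 bears two oxygen atoms and closes a five-membered ring through C3 and C7. C3 carries a methyl group and one hydrogen and is a stereocentre, while C7 is a methylene group with two hydrogens. The ring's carbon-carbon double bond joins C9 and C5; C9 carries one hydrogen and C5 carries a cyclopropyl group. The methyl group thus stands directly on a carbon bonded to sulfur, and the cyclopropyl group stands one atom away from the other such carbon, C7. The reaction as drawn is `C[C@@H:3]1[CH:9]=[C:5](C2CC2)[CH2:7][S:1]1(=O)=O>>C/[CH:3]=[CH:9]/[C:5](C1CC1)=[CH2:7].O=[S:1]=O`. Both bonds from sulfur to carbon, C3-S1 and C7-S1, break, and S1 departs with its two oxygen atoms as sulfur dioxide, `O=[S:1]=O`. In the same step C3-C9 rises to a double bond, C5-C7 rises to a double bond and C9-C5 drops to a single bond. No bond forms between atoms that were apart in the ring: the four ring carbons stay linked as the chain C3, C9, C5, C7, which is the backbone of the diene `[CH2:7]=[C:5](/[CH:9]=[CH:3]/C)C1CC1`. C7 ends as a terminal methylene group, and C3 keeps its methyl group, which stands across the C3-C9 double bond from C5 as drawn. The cyclopropyl ring stays on C5, drawn intact, so C5 is an inner carbon of the diene bearing a three-membered ring. The stereocentre at C3 is absent from the product as drawn. One molecule thus gives two, and the five-membered ring is gone. What remains to ask is how high the saddle point of this step stands. Each number in a solvent rests on single points at the gas-phase geometries, in electronic energy at B3LYP-D3(BJ)/def2-SVP, and is set against the gas phase; the barrier is counted from the minimum at the reactant end of the path; up to 0.5 kcal/mol counts as about the same. The calculation gives this step a barrier of 18.3 kcal/mol in the gas phase. In the conductor-like model acetonitrile raises the barrier by 0.7 kcal/mol and toluene raises it by 0.5 kcal/mol: the second counts as about the same as in the gas phase. In SMD acetonitrile raises the barrier by 0.7 kcal/mol and toluene raises it by 0.5 kcal/mol: the second counts as about the same as in the gas phase. Which of the two continuum models is used, the conductor-like one or SMD, moves the barrier by no more than 0.5 kcal/mol for either solvent. The charges are IAO charges. The labelled atoms are sulfur S1 and the four ring carbons C3, C9, C5 and C7, where C3-S1 and C7-S1 break, C3-C9 and C5-C7 rise to double bonds and C9-C5 drops to a single bond. At the transition state the labelled atoms bear 0.59 e less charge, signs aside, than at the reactant end of the path. Take 100 steps computed alike whose labelled atoms bear over 0.10 e less charge, signs aside, at the transition state: acetonitrile in the conductor-like model lowers the barrier in 31 of them, leaves it about the same in 36 and raises it in 33; this step is among the 33 with the higher barrier; in SMD acetonitrile raises this step's barrier. This step's gas-phase barrier is better taken from ωB97M-V/def2-TZVP, which on the same geometries gives 32.8 kcal/mol.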